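The groups on the reacting atoms can be read straight off the drawing: `C/[N:3]=[N+:9](\C)[N-:8]C(=O)CC#N.[CH:1]#[CH:7]>>C[N:3]1[N:9](C)[N:8](C(=O)CC#N)[CH:7]=[CH:1]1`. As drawn, from left to right, this step is a 1,3-dipolar cycloaddition of an azimine to an alkyne.

The azimine is an open chain of three nitrogens: N3, N9 and N8. N3 carries a methyl group and is drawn with a double bond to N9. N9, the middle nitrogen, carries another methyl group and the formal positive charge. N8, at the far end of the chain, carries the formal negative charge and an acyl group. The carbonyl carbon of that group is bonded directly to N8; beyond the carbonyl stands a methylene carbon, and this bears a cyano group. The partner is acetylene, the bare alkyne: C1 and C7 are joined by a triple bond, and each bears one hydrogen and nothing else.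

Two bonds form in this step: N3-C1 and N8-C7. N3-N9 drops to a single bond, and C1-C7 drops to a double bond. N9-N8 is drawn as a single bond on both sides of the arrow. The methyl groups, the carbonyl and the cyano group are drawn unchanged on both sides as well.

The product has a new ring of five atoms, closed by the two new bonds. N3 now bears its methyl group, N9 and C1; N8 bears its acyl group, N9 and C7. The formal charges on N9 and N8 are gone, and C1 and C7 each keep their hydrogen.

Barriers from the separated molecules, in electronic energy, in the gas phase, on geometries optimised at B3LYP-D3(BJ)/def2-SVP. The barrier of this step: 12.1 kcal/mol at M06-2X/def2-TZVP; 11.6 kcal/mol at ωB97M-V/def2-TZVP; the move, -0.5 kcal/mol. Over 279 steps of the class, computed alike, that change has a median of -0.9 kcal/mol; its middle eight tenths run from -1.7 kcal/mol to -0.3 kcal/mol: this step lies inside that span. The barrier at M06-2X/def2-TZVP with the class's median added came within 0.8 kcal/mol of the barrier at ωB97M-V/def2-TZVP in eight of ten or more of these steps: allow for as much on a next step of the class. For this step too the sum came within the allowance: 11.2 kcal/mol, 0.4 kcal/mol from its barrier at ωB97M-V/def2-TZVP; with nothing added the two barriers lie 0.5 kcal/mol apart; this step is one of the 279 steps counted.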